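What can be read off the drawings before any number is asked for? The ylide `[CH2-:9]/[N+:5](C)=[CH:2]\C#N` carries a cyano group on C2, a methyl group on N5 and a bare methylene end at C9. It meets one of two alkenes, `[CH2:3]=[CH:4]C(F)(F)F` or `[CH2:3]=[CH:4]C1CC1`, and in both reactions C2-C3 and C9-C4 form. Each product holds a five-membered ring with one nitrogen. The one change is the group on C4: trifluoromethyl in one member, cyclopropyl in the other. That group sits directly on an atom that gains a bond, and C3, the other alkene carbon, carries only hydrogens.

Should such a change matter to the barrier, and in which direction? The forecaster reasoned that the trifluoromethyl group would pull electrons through the bonds and lower the alkene's empty orbital. The forecaster argued that the ylide would remain the donor despite its cyano group. A cyclopropyl group was thought to act as a mild donor through its bent bonds. The forecaster concluded that the trifluoromethyl alkene would have the lower barrier. It also expected a definite gap between the two members.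

Barriers are counted from the separated molecules; unless something else is named they are given in electronic energy, in the gas phase, at ωB97M-V/def2-TZVP//B3LYP-D3(BJ)/def2-SVP. On the order of the two members in the calculation, the blind forecast that the trifluoromethyl member would have the lower barrier holds: the barrier in electronic energy above the separated molecules at ωB97M-V/def2-TZVP//B3LYP-D3(BJ)/def2-SVP in the gas phase for the cyclopropyl member, 2.1 kcal/mol, is higher than that for the trifluoromethyl member, -0.4 kcal/mol. On the size of the gap: the blind forecast of 2.5 kcal/mol for the gap by which the trifluoromethyl member would lie below the other, both barriers taken in electronic energy above the separated molecules at ωB97M-V/def2-TZVP//B3LYP-D3(BJ)/def2-SVP in the gas phase, came out exactly right, which counts as a hit. Going from the cyclopropyl group to the trifluoromethyl group on C4, the barrier in electronic energy above the separated molecules at ωB97M-V/def2-TZVP//B3LYP-D3(BJ)/def2-SVP in the gas phase of the trifluoromethyl member lies 2.5 kcal/mol below that of the cyclopropyl member.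

What has to be known about the two saddle points, both of exo shape? The group stands on C4. The bond to ask about next is C9-C4. The bond orders are of Wiberg's kind, in the IAO basis and the charges are IAO charges, at B3LYP-D3(BJ)/def2-SVP. In the optimised structures, C9-C4 at the transition state of the trifluoromethyl member, 2.42 Å, is longer than that bond at the transition state of the cyclopropyl member, 2.30 Å.

What of C2-C3, the other new bond? C2-C3 at the transition state of the trifluoromethyl member, 2.46 Å, is longer than C9-C4, 2.42 Å, and at the transition state of the trifluoromethyl member, C9-C4 and C2-C3 are about equally far along. C2-C3 at the transition state of the cyclopropyl member, 2.47 Å, is longer than C9-C4, 2.30 Å.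

And the two ends of the ylide? The two members are about the same in the C2-C3 distance, the charge on C2 and the charge on C9, all at the transition state.

That leaves the alkene carbons. The charge on C4 at the transition state of the trifluoromethyl member, -0.23 e, is more negative than that at the transition state of the cyclopropyl member, -0.15 e, while the charge on C3 at the transition state of the cyclopropyl member, -0.31 e, is more negative than that at the transition state of the trifluoromethyl member, -0.28 e.

Where on the path do these saddle points stand? The transition state is early in both members.

And where does the step end? For the step as a whole, the reaction energy in electronic energy between the separate, relaxed molecules of the two sides at ωB97M-V/def2-TZVP//B3LYP-D3(BJ)/def2-SVP in the gas phase for the cyclopropyl member, -65.2 kcal/mol, and that for the trifluoromethyl member, -66.0 kcal/mol, are about the same.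

Does the order of the two barriers hang on the level? The barrier in electronic energy above the separated molecules at B3LYP-D3(BJ)/def2-SVP in the gas phase for the cyclopropyl member, -1.2 kcal/mol, is higher than that for the trifluoromethyl member, -3.7 kcal/mol.

Does the C9-C4 distance at the transition state go along with the barrier in this pair?

In this pair the lower barrier in electronic energy above the separated molecules at ωB97M-V/def2-TZVP//B3LYP-D3(BJ)/def2-SVP in the gas phase goes with the longer C9-C4 distance at the transition state.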